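`C[C:9](C)=[O+:2][O-:4].Clc1cccc(C[SH:3])c1`

C9 carries two methyl groups and stands double-bonded to O2; O2 bears the formal positive charge and is singly bonded to O4, a terminal oxygen with the formal negative charge. S3 carries H3 and a methylene group, and that methylene sits on a benzene ring with a chlorine meta to it. The reaction as drawn: `C[C:9](C)=[O+:2][O-:4].Clc1cccc(C[SH:3])c1>>C[C:9](C)([O:2][OH:4])[S:3]Cc1cccc(Cl)c1`. As drawn, from left to right, this step is an addition of the S-H bond of a single thiol molecule across a carbonyl oxide, computed in the gas phase. On the left stand two separate molecules: the carbonyl oxide, a three-atom chain of C9, O2 and O4, and the thiol, with its chlorobenzyl group on S3. On the right stands one molecule, with no formal charges. C9-S3 is a new bond, joining the carbon of the carbonyl oxide to the sulfur. O4-H3 is the other new bond, and S3-H3 is lost: H3 passes from S3 to O4. C9-O2 drops to a single bond. C9 ends with four single-bonded neighbours: the two methyl carbons, O2 and S3. O4 ends as the hydroxyl end of a hydroperoxide group on C9, and S3 ends as a thioether sulfur between C9 and the methylene of the chlorobenzyl group. By reaction energy is meant the difference between the separate, relaxed molecules of the two sides; all energies are electronic energies in the gas phase; both levels are run on one set of geometries, from B3LYP-D3(BJ)/def2-SVP. From B3LYP-D3(BJ)/def2-SVP to B3LYP-D3(BJ)/def2-TZVP this step's reaction energy goes from -42.1 kcal/mol to -36.7 kcal/mol, a shift of +5.4 kcal/mol. Over 92 counted steps of this class, the shift has its median at +6.0 kcal/mol; +5.2 kcal/mol to +7.4 kcal/mol holds eight of ten; this step is among those counted and lies inside that span. For a further step in this class, its reaction energy at B3LYP-D3(BJ)/def2-SVP plus 6.0 kcal/mol stands for the one at B3LYP-D3(BJ)/def2-TZVP, give or take 1.4 kcal/mol (how far that span reaches from its median); the margin is on the shift between the two levels alone, not on how accurate either level is. Applied to this step, the rule turns -42.1 kcal/mol into -36.1 kcal/mol (plus 6.0 kcal/mol); the calculation at B3LYP-D3(BJ)/def2-TZVP has -36.7 kcal/mol; the difference, 0.6 kcal/mol, is inside the margin; the rule aside, 5.4 kcal/mol separates the value at B3LYP-D3(BJ)/def2-SVP from the value at B3LYP-D3(BJ)/def2-TZVP.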